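The drawing `CC[C@@H]1[C@@H]([N+](=O)[O-])[C@@H:5]2[CH:7]=[CH:2][C@H:3]1[N:8]=[N:4]2>>CC[C@@H]1[C@@H]([N+](=O)[O-])[CH:5]=[CH:7][CH:2]=[CH:3]1.[N:8]#[N:4]` puts a ring carbon bearing the ethyl group right next to C3 and a ring carbon bearing the nitro group right next to C5. As drawn, from left to right, this step is a retro-Diels-Alder loss of dinitrogen from the bicyclic adduct of an azine and an alkene.

The left-hand molecule, `CC[C@@H]1[C@@H]([N+](=O)[O-])[C@@H:5]2[CH:7]=[CH:2][C@H:3]1[N:8]=[N:4]2`, is that adduct. C3 and C5 are its bridgeheads, each carrying one hydrogen and each drawn with a fixed configuration, and three bridges of two atoms join them. One bridge is the nitrogen pair N8 and N4, double-bonded to each other. The second is C7 and C2, also double-bonded to each other. The third is the ethyl-bearing carbon and the nitro-bearing carbon, bonded to each other. On the right stand two separate molecules. The first, `CC[C@H]1[CH:3]=[CH:2][CH:7]=[CH:5][C@@H]1[N+](=O)[O-]`, is a six-membered carbon ring with two neighbouring double bonds, and its two remaining ring carbons carry the ethyl and nitro groups. The second, `[N:8]#[N:4]`, is dinitrogen. Two bonds break: C3-N8 and N4-C5. No atoms that stood apart become bonded. C3-C2 and C5-C7 each rise to a double bond, and C7-C2 drops to a single bond. N8-N4, double on the left, is triple on the right.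

All energies are electronic energies in the gas phase; the geometries come from B3LYP-D3(BJ)/def2-SVP and stay the same at both levels; each reaction energy is taken between the separate, relaxed molecules of the two sides. The reaction energy of this step is -40.6 kcal/mol at M06-2X/def2-TZVP, -38.4 kcal/mol at ωB97M-V/def2-TZVP; that is a shift of +2.2 kcal/mol. For this class (538 counted steps), the same change of level shifts the reaction energy by +2.1 kcal/mol in the median, by +1.8 kcal/mol to +2.5 kcal/mol in eight of ten; this step, one of those counted, lies inside that span. With a further step of this class in hand, the estimate of the reaction energy at ωB97M-V/def2-TZVP is the value at M06-2X/def2-TZVP plus 2.1 kcal/mol, give or take 0.4 kcal/mol (how far that span reaches from its median); the margin tells how well the one level can stand in for the other in this class, not how accurate either is. For this step the rule yields -40.6 kcal/mol plus 2.1 kcal/mol, that is -38.5 kcal/mol, where ωB97M-V/def2-TZVP gives -38.4 kcal/mol; the difference, 0.1 kcal/mol, is inside the margin.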